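`NC(=O)[N:9](O)[O:6][CH3:2]`

C2-N9 has to be made and C2-O6 has to be broken in `NC(=O)[N:9](O)[O:6][CH3:2]>>NC(=O)[N+:9](O)([O-:6])[CH3:2]`. A carbon-nitrogen bond forms and a carbon-oxygen bond breaks: this step and the other members of its class, steps that start from one molecule, taken from two public data sets and computed anew, share this pattern of bonds. The sorting looks at the changing bonds and at which of them share an atom, at nothing beyond in the molecule; the members hold up to 10 non-hydrogen atoms. The reactant `[CH3:2][O:6][N:9](O)C(N)=O` is a urea derivative: two nitrogen atoms stand on one carbonyl carbon. One of them is an unsubstituted amino group. The other, N9, is neutral and bears three substituents: the carbonyl carbon, a hydroxyl group and a methoxy group. The oxygen of that methoxy group is O6 and its carbon is C2. The reacting atoms lie in an open chain, C2 joined to O6 and O6 joined to N9, with C2 and N9 two bonds apart. C2, with its three hydrogens, passes from O6 to N9 within the one molecule. At the saddle point C2, O6 and N9 form a ring of three atoms. The product `[CH3:2][N+:9]([O-:6])(O)C(N)=O` has a new methyl group on N9, which now bears four substituents and a positive formal charge, while O6, bound to N9 alone, bears a negative formal charge. The two barriers told here count from the minimum at the reactant end of the path; in this class one molecule passes through the saddle point; all at B3LYP-D3(BJ)/def2-SVP in the gas phase, the geometries and harmonic frequencies too. At absolute zero the vibrations still hold energy, the zero-point energy; its change up to the saddle point corrects the electronic barrier. For this step the calculation gives 70.9 kcal/mol in electronic energy and 69.0 kcal/mol with zero-point energy: its correction is -1.9 kcal/mol. 111 steps counted for the class: a median correction of -1.9 kcal/mol, four in five between -2.2 kcal/mol and -1.4 kcal/mol; this step's correction lies inside that range. On a further step of the class take 1.9 kcal/mol off the electronic barrier and keep a margin of 0.5 kcal/mol: that held in at least four of five counted steps. 70.9 kcal/mol less 1.9 kcal/mol leaves 69.0 kcal/mol; computed: 69.0 kcal/mol; the gap, 0.0 kcal/mol, lies inside the margin.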